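I start with what is drawn: `Br[c:6]1o[cH:5][cH:1][cH:2]1.Fc1ccc([CH:3]=[O:4])cc1>>Fc1ccc([C@@H:3]2[C@@:6]3(Br)O[C@H:5]([CH:1]=[CH:2]3)[O:4]2)cc1`. C6 carries the bromine and is bonded to the ring oxygen. C5 carries a hydrogen and is bonded to that same ring oxygen. C1 and C2 sit between them, each with a hydrogen. C3 is the aldehyde carbon, bonded to the fluorinated benzene ring, and O4 is its oxygen. So two bonds form: C6-C3 and C5-O4. C3-O4 drops to a single bond. C2-C1 rises to a double bond. C6-C2 and C1-C5 drop to single bonds. In the product the ring oxygen bridges C5 and C6.

As drawn, from left to right, this step is a hetero-Diels-Alder reaction of a diene with a heterodienophile.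

What would a forecaster make of this from the structures alone? The forecaster reasoned that the five-membered ring would be a poor diene. It reasoned that the ring would lose its aromatic stabilization and get only part of that back from the two new bonds. The forecaster judged the carbonyl a reluctant partner because of its strong pi bond. The forecaster thought that the bromine would lower the electron density of the diene and slow the attack on C3. The forecaster concluded that these features would make the step demanding. The forecaster argued that the new bonds would just about cancel the lost ring stabilization and the lost conjugation of the carbonyl with its benzene ring. It expected the balance to land on the positive side.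

Now I need the climb itself. Unless the sentence names something else, read every energy as electronic energy at ωB97M-V/def2-TZVP on geometries from B3LYP-D3(BJ)/def2-SVP in the gas phase and every barrier as measured from the separated molecules. The calculation gives a barrier of 24.1 kcal/mol above the separated molecules, in electronic energy at ωB97M-V/def2-TZVP//B3LYP-D3(BJ)/def2-SVP in the gas phase. The blind forecast of 32.0 kcal/mol for the barrier in electronic energy above the separated molecules at ωB97M-V/def2-TZVP//B3LYP-D3(BJ)/def2-SVP in the gas phase came out 7.9 kcal/mol too high.

I commit to that as my base value and walk through the kinds of energy. Zero-point energy is the vibrational energy a molecule keeps even in its lowest state. With that term included I get a barrier of 25.2 kcal/mol above the separated molecules, in electronic energy with zero-point energy at ωB97M-V/def2-TZVP//B3LYP-D3(BJ)/def2-SVP in the gas phase. Enthalpy comes next, and going from electronic energy to enthalpy at B3LYP-D3(BJ)/def2-SVP in the gas phase moves the barrier, counted from the separated molecules, by 0.5 kcal/mol: the two values count as about the same. Now I turn to free energy, and going from electronic energy to free energy (harmonic, 1 atm) at B3LYP-D3(BJ)/def2-SVP in the gas phase raises the barrier, counted from the separated molecules, by 14.6 kcal/mol. That harmonic count stands as a barrier of 38.7 kcal/mol above the separated molecules, in free energy (harmonic, 1 atm) at ωB97M-V/def2-TZVP//B3LYP-D3(BJ)/def2-SVP in the gas phase. Then I treat the low modes after Grimme, which brings me to a barrier of 39.6 kcal/mol above the separated molecules, in free energy (low modes after Grimme, 1 atm) at ωB97M-V/def2-TZVP//B3LYP-D3(BJ)/def2-SVP in the gas phase. Then the standard state changes, and I arrive at a barrier of 37.7 kcal/mol above the separated molecules, in free energy (low modes after Grimme, 1 M) at ωB97M-V/def2-TZVP//B3LYP-D3(BJ)/def2-SVP in the gas phase. For the harmonic treatment the same change of standard state leaves a barrier of 36.8 kcal/mol above the separated molecules, in free energy (harmonic, 1 M) at ωB97M-V/def2-TZVP//B3LYP-D3(BJ)/def2-SVP in the gas phase.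

So far I have counted every barrier from the separated molecules. The two partners can also sit together as a complex at the reactant end of the path. That is a second zero, and I take it now. Counted this way, the step has a barrier of 29.2 kcal/mol above the complex of the two partners, in electronic energy at ωB97M-V/def2-TZVP//B3LYP-D3(BJ)/def2-SVP in the gas phase. From the same complex, in free energy, the step has a barrier of 31.9 kcal/mol above the complex of the two partners, in free energy (low modes after Grimme, 1 M) at ωB97M-V/def2-TZVP//B3LYP-D3(BJ)/def2-SVP in the gas phase.

Now I look at where the step leads. The path has a reaction energy that comes to 7.0 kcal/mol between the minima at the two ends of the path, in electronic energy at ωB97M-V/def2-TZVP//B3LYP-D3(BJ)/def2-SVP in the gas phase. The step also has a reaction energy that comes to 1.8 kcal/mol between the separate, relaxed molecules of the two sides, in electronic energy at ωB97M-V/def2-TZVP//B3LYP-D3(BJ)/def2-SVP in the gas phase. The blind forecast of 1.0 kcal/mol for the reaction energy in electronic energy between the separate, relaxed molecules of the two sides at ωB97M-V/def2-TZVP//B3LYP-D3(BJ)/def2-SVP in the gas phase came out 0.8 kcal/mol too low, which counts as a hit.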